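Here is the step, and I work from it as drawn: `F[C@H:1]1[CH:8]=[CH:7][O:5]1>>F/[CH:1]=[CH:8]\[CH:7]=[O:5]`. One bond has to break: O5-C1. No bond forms between atoms that were apart. O5-C7 rises to a double bond. C8-C1 rises to a double bond. C7-C8 drops to a single bond. That is the whole ledger. The reactant's ring has four atoms, C1, C8, C7 and O5, and cutting O5-C1 opens it into a chain. The fluorine stays on C1.

The step drawn here, read from left to right, is a four-electron ring opening of a 2H-oxete.

Now for what I cannot draw. How high is the saddle point between these two structures? What does the reaction energy come to? How far do those numbers differ from level to level?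

I fix the structures before I count anything. The saddle point and the minima on both sides were optimised at B3LYP-D3(BJ)/def2-SVP in the gas phase. Every other level here is a single point on those same structures. I state one convention now: barriers are counted from the reactant at its lowest located minimum; unless something else is named they are given in electronic energy, in the gas phase, at B3LYP-D3(BJ)/def2-SVP.

I begin at the geometry's own level. The calculation gives a barrier in electronic energy above the reactant at its lowest located minimum at B3LYP-D3(BJ)/def2-SVP in the gas phase that comes to 29.7 kcal/mol. For the two ends of the step I note a reaction energy in electronic energy between the separate, relaxed molecules of the two sides at B3LYP-D3(BJ)/def2-SVP in the gas phase that comes to -26.4 kcal/mol.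

Next I take B3LYP/def2-SVP. This single point has a barrier in electronic energy above the reactant at its lowest located minimum at B3LYP/def2-SVP//B3LYP-D3(BJ)/def2-SVP in the gas phase that comes to 30.2 kcal/mol. Beside it I write a reaction energy in electronic energy between the separate, relaxed molecules of the two sides at B3LYP/def2-SVP//B3LYP-D3(BJ)/def2-SVP in the gas phase that comes to -26.1 kcal/mol. Set against B3LYP-D3(BJ)/def2-SVP, B3LYP/def2-SVP//B3LYP-D3(BJ)/def2-SVP moves the barrier, counted from the reactant at its lowest located minimum, by 0.4 kcal/mol, which counts as about the same, both in electronic energy in the gas phase.

Now another functional on the same basis set: PBE0-D3(BJ)/def2-SVP. Here I find a barrier in electronic energy above the reactant at its lowest located minimum at PBE0-D3(BJ)/def2-SVP//B3LYP-D3(BJ)/def2-SVP in the gas phase that comes to 33.7 kcal/mol. The two ends come with a reaction energy in electronic energy between the separate, relaxed molecules of the two sides at PBE0-D3(BJ)/def2-SVP//B3LYP-D3(BJ)/def2-SVP in the gas phase that comes to -21.6 kcal/mol. Set against B3LYP-D3(BJ)/def2-SVP, PBE0-D3(BJ)/def2-SVP//B3LYP-D3(BJ)/def2-SVP raises the barrier, counted from the reactant at its lowest located minimum, by 4.0 kcal/mol, both in electronic energy in the gas phase.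

I keep that functional and change the basis set alone. The step now shows a barrier in electronic energy above the reactant at its lowest located minimum at PBE0-D3(BJ)/def2-TZVP//B3LYP-D3(BJ)/def2-SVP in the gas phase that comes to 33.1 kcal/mol. For its two ends I note a reaction energy in electronic energy between the separate, relaxed molecules of the two sides at PBE0-D3(BJ)/def2-TZVP//B3LYP-D3(BJ)/def2-SVP in the gas phase that comes to -21.1 kcal/mol. Set against B3LYP-D3(BJ)/def2-SVP, PBE0-D3(BJ)/def2-TZVP//B3LYP-D3(BJ)/def2-SVP raises the barrier, counted from the reactant at its lowest located minimum, by 3.4 kcal/mol, both in electronic energy in the gas phase.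

One level remains. On the same structures I write down a barrier in electronic energy above the reactant at its lowest located minimum at ωB97X-D/def2-SVP//B3LYP-D3(BJ)/def2-SVP in the gas phase that comes to 34.5 kcal/mol. Its partner for the two ends is a reaction energy in electronic energy between the separate, relaxed molecules of the two sides at ωB97X-D/def2-SVP//B3LYP-D3(BJ)/def2-SVP in the gas phase that comes to -22.3 kcal/mol. Set against B3LYP-D3(BJ)/def2-SVP, ωB97X-D/def2-SVP//B3LYP-D3(BJ)/def2-SVP raises the barrier, counted from the reactant at its lowest located minimum, by 4.8 kcal/mol, both in electronic energy in the gas phase.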